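The question is how high the barrier of the step `C[Se@@:4]([CH2:7][C:2](c1ncco1)=[CH2:5])=[O:1]>>C[Se:4][O:1][CH2:5][C:2](c1ncco1)=[CH2:7]` is, and how far that number differs from level to level.

The bond C5-O1 has to form and the bond C7-Se4 has to break. In the reactant, Se4 carries a methyl group, O1 and the methylene carbon C7. C7 stands on C2, which also bears the five-membered ring and the terminal methylene carbon C5. C2-C7 rises to a double bond, C5-C2 drops to a single bond and Se4-O1 drops to a single bond. In the product, O1 links Se4 to C5. As drawn, from left to right, this step is a [2,3]-sigmatropic rearrangement of an allylic sulfoxide or selenoxide (the Mislow-Evans type). At the saddle point the reacting atoms Se4, O1, C5, C2 and C7 form a ring of five atoms.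

The saddle point and the minima on both sides were optimised at B3LYP-D3(BJ)/def2-SVP in gas phase, and every other level is a single point on those structures. What barrier does each level give, what reaction energy, and how far does each barrier lie from that of the geometry's own level?

Barriers are counted from the reactant at its lowest located minimum; unless something else is named they are given in electronic energy, in the gas phase, at B3LYP-D3(BJ)/def2-SVP. The geometry's own level yields a 9.2 kcal/mol barrier in electronic energy above the reactant at its lowest located minimum at B3LYP-D3(BJ)/def2-SVP in the gas phase. Next in line comes a 10.2 kcal/mol barrier in electronic energy above the reactant at its lowest located minimum at B3LYP/def2-SVP//B3LYP-D3(BJ)/def2-SVP in the gas phase. A change of basis set brings a 10.2 kcal/mol barrier in electronic energy above the reactant at its lowest located minimum at B3LYP/6-31G(d)//B3LYP-D3(BJ)/def2-SVP in the gas phase. Turning to the second functional, the calculation yields an 11.2 kcal/mol barrier in electronic energy above the reactant at its lowest located minimum at PBE0-D3(BJ)/def2-SVP//B3LYP-D3(BJ)/def2-SVP in the gas phase. A further basis set with that functional brings a 14.2 kcal/mol barrier in electronic energy above the reactant at its lowest located minimum at PBE0-D3(BJ)/def2-TZVP//B3LYP-D3(BJ)/def2-SVP in the gas phase. The last level supplies a 17.8 kcal/mol barrier in electronic energy above the reactant at its lowest located minimum at ωB97X-D/def2-TZVP//B3LYP-D3(BJ)/def2-SVP in the gas phase.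

Now the reaction energies, in the same order of levels. The geometry's own level yields a -16.6 kcal/mol reaction energy in electronic energy between the separate, relaxed molecules of the two sides at B3LYP-D3(BJ)/def2-SVP in the gas phase. Next in line comes a -17.8 kcal/mol reaction energy in electronic energy between the separate, relaxed molecules of the two sides at B3LYP/def2-SVP//B3LYP-D3(BJ)/def2-SVP in the gas phase. The change of basis set brings a -16.6 kcal/mol reaction energy in electronic energy between the separate, relaxed molecules of the two sides at B3LYP/6-31G(d)//B3LYP-D3(BJ)/def2-SVP in the gas phase. The second functional yields a -15.6 kcal/mol reaction energy in electronic energy between the separate, relaxed molecules of the two sides at PBE0-D3(BJ)/def2-SVP//B3LYP-D3(BJ)/def2-SVP in the gas phase. Its further basis set brings a -8.0 kcal/mol reaction energy in electronic energy between the separate, relaxed molecules of the two sides at PBE0-D3(BJ)/def2-TZVP//B3LYP-D3(BJ)/def2-SVP in the gas phase. The last level supplies a -9.3 kcal/mol reaction energy in electronic energy between the separate, relaxed molecules of the two sides at ωB97X-D/def2-TZVP//B3LYP-D3(BJ)/def2-SVP in the gas phase.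

That leaves the shifts of the barrier. The dispersion term comes first: at B3LYP-D3(BJ)/def2-SVP, in electronic energy, the D3(BJ) dispersion term moves the barrier, counted from the reactant at its lowest located minimum, by 1.0 kcal/mol, which counts as about the same. For the change of basis set, in electronic energy in the gas phase, the change from B3LYP-D3(BJ)/def2-SVP to B3LYP/6-31G(d)//B3LYP-D3(BJ)/def2-SVP moves the barrier, counted from the reactant at its lowest located minimum, by 1.0 kcal/mol, which counts as about the same (this shift includes the effect of dropping the dispersion correction). For the second functional, in electronic energy in the gas phase, the change from B3LYP-D3(BJ)/def2-SVP to PBE0-D3(BJ)/def2-SVP//B3LYP-D3(BJ)/def2-SVP raises the barrier, counted from the reactant at its lowest located minimum, by 2.0 kcal/mol. With its further basis set, in electronic energy in the gas phase, the change from B3LYP-D3(BJ)/def2-SVP to PBE0-D3(BJ)/def2-TZVP//B3LYP-D3(BJ)/def2-SVP raises the barrier, counted from the reactant at its lowest located minimum, by 5.0 kcal/mol. Finally, in electronic energy in the gas phase, the change from B3LYP-D3(BJ)/def2-SVP to ωB97X-D/def2-TZVP//B3LYP-D3(BJ)/def2-SVP raises the barrier, counted from the reactant at its lowest located minimum, by 8.6 kcal/mol.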